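`F[C:4]([CH:10]=[C:6]=[O:1])=[O:3].C[C:8](C(F)(F)F)=[O:2]>>C[C@:8]1(C(F)(F)F)[O:3][C:4](F)=[CH:10][C:6](=[O:1])[O:2]1`

`Clc1ccc([C:4]([CH:10]=[C:6]=[O:1])=[O:3])cc1.C[C:8](C(F)(F)F)=[O:2]>>C[C@@:8]1(C(F)(F)F)[O:3][C:4](c2ccc(Cl)cc2)=[CH:10][C:6](=[O:1])[O:2]1`

One class holds both reactions shown: taken from left to right as drawn, either one is a [4+2] cycloaddition of an alpha-oxoketene with a carbonyl compound to a 1,3-dioxin-4-one.

The single change between the two reactions is the group on C4: a fluorine atom in the fluoro member, a 4-chlorophenyl group in the 4-chlorophenyl member. Two molecules stand on the left-hand side of each reaction. One is the alpha-oxoketene, in which C4 bears the changed group, a double bond to O3 and a single bond to C10, while C10 is double-bonded to C6 and C6 to O1. The other, the same in both members, is a ketone whose C8 is double-bonded to O2 and bears a methyl group and a trifluoromethyl group. One molecule with a ring of six atoms stands on the right-hand side. Its ring runs C8, O3, C4, C10, C6, O2 and back to C8. In both members, O3-C8 forms and C6-O2 forms. O3-C4, C10-C6 and C8-O2 each drop to a single bond, and C4-C10 rises to a double bond. No pair of atoms bonded on the left-hand side ends unbonded on the right-hand side. On both sides the changed group sits on C4, an atom whose own bonds change and the neighbour of O3, which forms the bond to C8. On the right-hand side C4 is a ring carbon. In the 4-chlorophenyl member a carbon of the benzene ring is bound to C4, and the chlorine stands further off, at the position opposite that carbon.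

Lower means more negative or less positive, and a lower member is named only where the two differ by more than 1.0 kcal/mol; the reaction energies compared come from the single level B3LYP-D3(BJ)/def2-SVP, for the gas phase; either member's reaction energy is a difference between the separate, relaxed molecules of the two sides: right-hand side less left-hand side; the same structures, optimised at B3LYP-D3(BJ)/def2-SVP, are used for both kinds of energy, and the harmonic frequencies come from that level; each free energy is that of ideal gases at 1 atm and 298.15 K; two molecules end as one in both reactions: translation and rotation are given up for vibration, a loss of entropy that the free energy counts and the electronic energy does not.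

The reaction energies in electronic energy are -18.6 kcal/mol (the fluoro member) and -33.3 kcal/mol (the 4-chlorophenyl member); the difference comes to 14.7 kcal/mol, and the lower value belongs to the 4-chlorophenyl member.

Taken in free energy, the reaction energy is 0.6 kcal/mol in the fluoro member's case and -13.4 kcal/mol in the 4-chlorophenyl member's; the difference comes to 14.0 kcal/mol, and the lower value belongs to the 4-chlorophenyl member.

Subtracting the fluoro member's reaction energy from the 4-chlorophenyl member's gives the energy of a formal exchange: the 4-chlorophenyl member's reaction forwards, the fluoro member's backwards.

The step from electronic energy to free energy changes the reaction energy of the fluoro member by +19.2 kcal/mol and that of the 4-chlorophenyl member by +19.9 kcal/mol: the difference goes from -14.7 kcal/mol to -14.0 kcal/mol, a change of 0.7 kcal/mol.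

For 824 pairs from 468 reactions of the class, one reaction energy shifts by 19.7 kcal/mol and a pair's difference by 0.4 kcal/mol (median sizes); in eight pairs out of ten the difference changes by 0.8 kcal/mol at most; of 551 pairs with a lower member in electronic energy, that member is still the lower in free energy in 498, the other one in 3, and the call is too close in 50; this pair is part of that count.

On a further pair from this class, the difference in electronic energy serves as the estimate in free energy, to within 0.8 kcal/mol eight times out of ten; in 498 of the 551 ranked pairs the lower member stays the same; for a single reaction energy the median shift is 19.7 kcal/mol, two times the difference's 0.4 kcal/mol or more; the accuracy of the harmonic treatment is not what these counts test.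

This pair's own difference changes by 0.7 kcal/mol between the two settings, within the rule's 0.8 kcal/mol; and the 4-chlorophenyl member keeps the lower reaction energy from electronic energy to free energy.

How often such an estimate holds was counted on some computed cases of the class; for further cases it may hold less often.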